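`C[C@:7]1(c2ccccn2)[CH2:8][C:9](=O)[O:3]1`

The bonds to break, C8-C9 and C7-O3, and the bonds that each rise to a double bond, C8-C7 and O3-C9, all lie in the four-membered ring of `C[C@:7]1(c2ccccn2)[CH2:8][C:9](=O)[O:3]1>>C[C:7](c1ccccn1)=[CH2:8].O=[C:9]=[O:3]`. As drawn, from left to right, this step is a loss of carbon dioxide from a beta-lactone ([2+2] cycloreversion to an alkene).

The reactant `C[C@:7]1(c2ccccn2)[CH2:8][C:9](=O)[O:3]1` has that ring closed by four atoms: C7 is joined to C8, C8 to C9, C9 to O3, and O3 back to C7. C9 is the carbonyl carbon of the lactone; beyond its two ring bonds it carries an exocyclic oxygen by a double bond. O3 is the ring oxygen of the ester link. C8 is a methylene carbon with two hydrogens and no other substituent. C7 is the substituted ring carbon: beyond C8 and O3 it bears a methyl group and a pyridine ring, attached through the ring carbon next to the pyridine nitrogen. With four different groups on it, C7 is the stereocentre of the molecule. The pyridine nitrogen is bonded to no reacting atom, and neither the methyl group nor the pyridine ring has a bond that changes in this step. Reactant and products are neutral, with no formal charge on any atom.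

No bond forms between atoms that were unlinked in the reactant. The ring opens into two molecules. In `[CH2:8]=[C:7](C)c1ccccn1`, C8-C7 is the new double bond: C7 bears the methyl group and the pyridine ring and is no stereocentre, and C8 is a terminal methylene end. In `O=[C:9]=[O:3]`, C9 bears two doubly bonded oxygens, O3 and the former carbonyl oxygen.

On geometries from B3LYP-D3(BJ)/def2-SVP throughout: electronic energies in the gas phase, with barriers from the reactant at its lowest located minimum. 33.6 kcal/mol at B3LYP/def2-SVP, 32.5 kcal/mol at B3LYP-D3(BJ)/def2-SVP: this step's barrier moves by -1.1 kcal/mol between the two. For that change the class's median is -0.8 kcal/mol over 166 steps computed alike; eight of ten lie between -1.3 kcal/mol and -0.5 kcal/mol; this step lies inside that span. What to allow for on a next step of this class computed alike: 0.5 kcal/mol around the barrier at B3LYP/def2-SVP with the class's median added, as in eight of ten or more of these steps. Tried on this step: 32.8 kcal/mol expected, 32.5 kcal/mol found at B3LYP-D3(BJ)/def2-SVP: off by 0.3 kcal/mol, inside the allowance.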